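The same two starting structures, `CC/[CH:5]=[N+:6](/C)[CH2-:9]` and `CCO[C:3]#[CH:4]`, can join in two ways, and the paths differ in which carbon bonds to which. The three-atom unit C5-N6-C9 carries a formal plus charge on N6 and a formal minus charge on C9. C5 bears an ethyl group and a hydrogen, N6 bears a methyl group, and C9 is a methylene end. In the partner, C3 and C4 share a triple bond; C3 bears an ethoxy group and C4 bears a hydrogen.

Which carbon meets which? One path is drawn `CC/[CH:5]=[N+:6](/C)[CH2-:9].CCO[C:3]#[CH:4]>>CCO[C:3]1=[CH:4][C@H:5](CC)[N:6](C)[CH2:9]1`. Here C5-C4 and C9-C3 form, and the ethoxy-bearing carbon ends up bonded to the methylene carbon. The other path is drawn `CC/[CH:5]=[N+:6](/C)[CH2-:9].CCO[C:3]#[CH:4]>>CCO[C:3]1=[CH:4][CH2:9][N:6](C)[C@@H:5]1CC`. Here C5-C3 and C9-C4 form, and the ethoxy-bearing carbon ends up bonded to the ethyl-bearing carbon. Each product has a ring of five atoms: C3, C4, C5, N6 and C9. In each product C5-N6 drops to a single bond, and a double bond remains between C3 and C4.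

This leaves three open questions. How far have the new bonds come at each transition state? How high is each barrier? What, if anything, sets the two transition states apart?

The new bonds come up for inspection at the saddle point of each path, where the reacting atoms form a ring of five atoms. The charges are IAO charges and the bond orders are of Wiberg's kind, in the IAO basis, at B3LYP-D3(BJ)/def2-SVP. C5-C4 has made 13% of its change in bond order at the transition state of the substituted carbon at unsubstituted carbon path, and C9-C3 has made 17% of its change in bond order. On the rival path, C5-C3 has made 18% of its change in bond order at the transition state of the substituted carbon at substituted carbon path, and C9-C4 has made 15% of its change in bond order.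

The next question is the height of each barrier, counted from one common zero. The level is ωB97M-V/def2-TZVP//B3LYP-D3(BJ)/def2-SVP in the gas phase, the energies are given in electronic energy and a barrier is counted from the separated molecules, unless something else is named. For this pair of paths, the calculation finds that the barrier in electronic energy above the separated molecules at ωB97M-V/def2-TZVP//B3LYP-D3(BJ)/def2-SVP in the gas phase on the substituted carbon at substituted carbon path, 1.3 kcal/mol, and that on the substituted carbon at unsubstituted carbon path, 1.5 kcal/mol, are about the same.

What gap lies between the two? The barrier in electronic energy above the separated molecules at ωB97M-V/def2-TZVP//B3LYP-D3(BJ)/def2-SVP in the gas phase of the substituted carbon at unsubstituted carbon path and that of the substituted carbon at substituted carbon path lie 0.2 kcal/mol apart, which counts as about the same. As for a verdict, the substituted carbon at substituted carbon path and the substituted carbon at unsubstituted carbon path lie too close to name a winner.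

Now the transition states themselves, one question at a time. Does either new bond stand out on its own path? At the transition state of the substituted carbon at unsubstituted carbon path, C9-C3 and C5-C4 are about equally far along. For the rival pairing, at the transition state of the substituted carbon at substituted carbon path, C5-C3 and C9-C4 are about equally far along.

Where do these saddle points lie along their paths? The transition state is early in both paths.

How do the charges compare on the unit that carries the ethyl group? The two paths are about the same in the charge on C5 and the charge on C9, all at the transition state.

The atoms that trade partners between the paths are C3 and C4, and their charges are the next thing to read. One transition state shows C3 with a charge of 0.12 e at the transition state of the substituted carbon at unsubstituted carbon path, beside C4 with a charge of -0.39 e. The other shows C3 with a charge of 0.11 e at the transition state of the substituted carbon at substituted carbon path, beside C4 with a charge of -0.38 e.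

What about the two ring products, measured against the starting molecules? The reaction energy in electronic energy between the separate, relaxed molecules of the two sides at ωB97M-V/def2-TZVP//B3LYP-D3(BJ)/def2-SVP in the gas phase on the substituted carbon at substituted carbon path, -97.2 kcal/mol, and that on the substituted carbon at unsubstituted carbon path, -96.5 kcal/mol, are about the same.

And the barriers from the level of the geometries alone? The barrier in electronic energy above the separated molecules at B3LYP-D3(BJ)/def2-SVP in the gas phase on the substituted carbon at substituted carbon path, -1.2 kcal/mol, and that on the substituted carbon at unsubstituted carbon path, -0.9 kcal/mol, are about the same.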